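Start with the drawing, and read off which groups sit on the reacting atoms: `CO[C:2]1=[C:7](C(C)(C)C)[CH2:8][O:6][C:1](=O)[CH2:4]1>>CO[C:2]([C:7](C(C)(C)C)=[CH2:8])=[CH2:4].O=[C:1]=[O:6]`. As drawn, from left to right, this step is a retro-hetero-Diels-Alder loss of carbon dioxide from a 3,6-dihydro-2-pyranone to a diene. What do you have on the left? One molecule, a ring of six atoms: five carbons and one oxygen, O6. C2 carries a methoxy group and C7 a tert-butyl group, and these two carbons share the ring's carbon-carbon double bond. C1 is the carbonyl carbon of the ring's ester group, with its carbonyl oxygen outside the ring. C4 and C8 are methylene carbons. And on the right? You have two molecules. One is an open-chain diene with the four carbons C4, C2, C7 and C8 in a row. The other is carbon dioxide, built from C1, O6 and the carbonyl oxygen. Which bonds are gone? Two single bonds of the ring, C4-C1 and C8-O6. Which bonds are new on the product side? Between atoms that were unbonded on the left, none forms. The new double bonds lie between atoms that were already bonded: C4-C2 rises to a double bond, and so does C7-C8. C2-C7 drops to a single bond. O6-C1 rises to a double bond, and C1 now has two double bonds to oxygen.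

Everything here is at B3LYP-D3(BJ)/def2-SVP in the gas phase, the geometries and harmonic frequencies too; in this class one molecule becomes two; for both reaction energies the reactant side's energy is taken off the product side's: a difference between the separate, relaxed molecules of the two sides; each species counts as an ideal gas at 1 atm, 298.15 K. For this step the calculation gives a reaction energy of 0.0 kcal/mol in electronic energy and of -13.8 kcal/mol in free energy: its correction is -13.8 kcal/mol. By itself the entropy term is -11.2 kcal/mol: each of the two products has translation and rotation of its own, where the one reactant had a single share; the remaining -2.6 kcal/mol of the correction comes from zero-point energy and thermal enthalpy. Whatever the class, over 8,144 computed steps in which one molecule becomes two, the largest with 24 non-hydrogen atoms, the correction has a median of -15.1 kcal/mol, and four in five lie between -17.1 kcal/mol and -13.3 kcal/mol; so a step of no known class is estimated by its electronic reaction energy less 15.1 kcal/mol, with 2.0 kcal/mol as the margin. That margin comes from the steps counted, most of which lose a small molecule, and does not hold for every class: many steps that split a molecule take off about 18 kcal/mol. Set apart as this class, 492 counted steps show a median correction of -14.5 kcal/mol, with -15.2 kcal/mol to -13.7 kcal/mol for four in five; this step's own correction lies inside that range. To estimate the reaction energy in free energy of a further step of this class, take 14.5 kcal/mol off its electronic reaction energy and allow 0.8 kcal/mol, that range's farthest reach from its median; neither margin says how accurate a reaction energy is at this level: each measures the spread of the correction. For this step the coarser estimate is -15.1 kcal/mol, the computed value -13.8 kcal/mol: 1.3 kcal/mol away, inside the coarser rule's margin of 2.0 kcal/mol. By the class's rule the estimate is 0.0 kcal/mol less 14.5 kcal/mol, or -14.5 kcal/mol: a gap of 0.7 kcal/mol to the computed -13.8 kcal/mol, inside that rule's margin of 0.8 kcal/mol; here the class's rule comes nearer.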